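Look at what the forecaster had to work with: the structures, the bonds that change, the level and the medium. It had no number from the calculation, and neither do you yet. Here is the reaction as it saw it: `Fc1ccccc1-c1cccc([C:9]2=[CH:7][C:8](=[O:4])[C:2](=[O:10])[O:1]2)c1>>Fc1ccccc1-c1cccc([C:9]([CH:7]=[C:8]=[O:4])=[O:1])c1.[C-:2]#[O+:10]`. As drawn, from left to right, this step is a loss of carbon monoxide from a furan-2,3-dione to an alpha-oxoketene.

Read the ring off the drawing with me. Five atoms close it: O1, C2, C8, C7 and C9. C2 carries the exocyclic oxygen O10, C8 carries O4, and C9 carries the aryl group. Which bonds go? O1-C2 breaks and C2-C8 breaks, so C2 leaves with O10 as carbon monoxide. In what stays behind, O1-C9 rises to a double bond, C7-C9 drops to a single bond and C8-C7 rises to a double bond; in what leaves, C2-O10 rises to a triple bond.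

Now put yourself in the forecaster's place. What would you say about the barrier? The forecaster reasoned from two things: the very stable molecule that departed and the conjugated ketene left behind. It guessed a figure for the barrier on those two grounds. And the place of the transition state on the path? The forecaster judged that trading two sigma bonds for new pi bonding should cost energy. It concluded that the transition state should be central. What about the two breaking bonds? The forecaster expected unequal cleavage. It reasoned that O1-C2 was the weaker and more polar bond and should stretch further. It expected C2-C8 to lengthen as well, to a distance short of that one. Both distances should lie beyond normal bonding and short of full separation.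

Now to the optimised structures, one bond at a time. The calculation has O1-C2 at 1.39 Å at the reactant end of the path and O1-C2 at 2.07 Å at the transition state. The forecast of 2.00 Å for O1-C2 is 0.07 Å shorter than the calculated value and counts as a hit. Turn to the carbon-carbon bond, where the path runs through C2-C8 at 1.56 Å at the reactant end of the path and C2-C8 at 2.08 Å at the transition state. On that distance, the forecast of 1.90 Å for C2-C8 is 0.18 Å shorter than the calculated value.

How high is the climb to that saddle point? Barriers are counted from the minimum at the reactant end of the path; unless something else is named they are given in electronic energy, in the gas phase, at ωB97M-V/def2-TZVP//B3LYP-D3(BJ)/def2-SVP. Start with the continuum models. Going from the gas phase to the SMD (solvation model based on density) continuum model of acetonitrile at B3LYP-D3(BJ)/def2-SVP, in electronic energy, raises the barrier, counted from the reactant at its lowest located minimum, by 4.5 kcal/mol. In the same way, going from the gas phase to the SMD (solvation model based on density) continuum model of toluene at B3LYP-D3(BJ)/def2-SVP, in electronic energy, raises the barrier, counted from the reactant at its lowest located minimum, by 2.9 kcal/mol. Now the height across the methods. With the saddle point and the minima on both sides kept as optimised at B3LYP-D3(BJ)/def2-SVP, the barrier in electronic energy above the minimum at the reactant end of the path in the gas phase comes to 28.5 kcal/mol at B3LYP-D3(BJ)/def2-SVP, 31.0 kcal/mol at M06-2X/6-31G(d), 29.5 kcal/mol at ωB97X-D/6-311+G(d,p), 33.0 kcal/mol at ωB97X-D/def2-SVP and 28.2 kcal/mol at ωB97M-V/def2-TZVP. The blind forecast of 31.0 kcal/mol for the barrier in electronic energy above the minimum at the reactant end of the path at ωB97M-V/def2-TZVP//B3LYP-D3(BJ)/def2-SVP in the gas phase lies 2.8 kcal/mol over the calculated value. And the other end of the path? There you meet a 12.5 kcal/mol reaction energy in electronic energy between the minima at the two ends of the path at ωB97M-V/def2-TZVP//B3LYP-D3(BJ)/def2-SVP in the gas phase.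

What has happened to the bonds at the saddle point? The charges are IAO charges and the bond orders are of Wiberg's kind, in the IAO basis, at B3LYP-D3(BJ)/def2-SVP. The two breaking bonds stand at O1-C2 with a bond order of 0.25 at the transition state and C2-C8 with a bond order of 0.36. The bonds of the ketene chain stand at O1-C9 with a bond order of 1.55, C8-C7 with a bond order of 1.45 and C7-C9 with a bond order of 1.20. The departing unit has C2-O10 with a bond order of 2.39. Look at the carbon that leaves, with a charge of 0.47 e on C2 at the reactant end of the path and a charge of 0.27 e on C2 at the transition state. The path has a single stage, and along the path O1-C2 changes before C2-C8. How far have the bonds come? O1-C2 has made 76% of its change in bond order at the transition state, and C2-C8 has made 59% of its change in bond order. The two breaking bonds have made 67% of their change in bond order on average. On the position of the transition state along the path, the blind forecast that the transition state would be central does not hold: this is a late transition state.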